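The question is how far along its path the saddle point of this step lies, how that position goes with the reaction energy, and where the step stands among the others of its class.

On the nitrile `CN(C)[C:6]#[N:9]` a dimethylamino group sits on C6: the carbon at one end of the triple bond C6-N9 carries an amino nitrogen with two methyl groups, while N9 at the other end carries no substituent. On the diazo compound `[CH2:1]=[N+:4]=[N-:2]` the reacting end C1 is a methylene carbon with two hydrogens and no other group. C1 is double-bonded to N4, which is drawn with a formal positive charge, and N4 is double-bonded to the terminal atom N2, which is drawn with a formal negative charge. The whole change as drawn is `[CH2:1]=[N+:4]=[N-:2].CN(C)[C:6]#[N:9]>>CN(C)[C:6]1=[N:9][N:2]=[N:4][CH2:1]1`.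

As drawn, from left to right, this step is a 1,3-dipolar cycloaddition of a diazo compound to a nitrile.

The labels give the account of the bonds. Two bonds form: C1-C6 joins the methylene carbon to the carbon that bears the dimethylamino group, and N2-N9 joins the terminal nitrogen of the diazo compound to the nitrile nitrogen. Nothing breaks outright in the drawing. C1-N4 drops to a single bond, and C6-N9 drops to a double bond. The three atoms C1, N4 and N2 of the diazo compound and the two atoms C6 and N9 of the nitrile are the reacting atoms, and at the saddle point they form a ring of five atoms.

The drawn product `CN(C)[C:6]1=[N:9][N:2]=[N:4][CH2:1]1` has a five-membered ring, made of C6, N9, N2, N4 and C1 in that sequence around it. The dimethylamino group stays on C6, which is now a ring carbon with a double bond to N9. C1 keeps its two hydrogens and is now a ring methylene between N4 and C6. The three ring nitrogens N9, N2 and N4 carry no substituent, and no atom of the product is drawn with a formal charge. The amino nitrogen and its two methyl groups stand outside the ring, and none of their bonds is among those that change.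

At B3LYP-D3(BJ)/def2-SVP in the gas phase: electronic energies, counted from the complex of the two partners; a bond's progress is the share made of its change in Wiberg bond order between the path's two ends. The barrier comes to 26.1 kcal/mol, the reaction energy to -16.6 kcal/mol. The saddle point in numbers: C1-C6 2.09 Å (bond order 0.38) and N2-N9 2.33 Å (bond order 0.25). At the saddle point the two forming bonds have come 30% of their way on the mean; its class, 53 steps computed alike, has a median of 33%, with eight of ten from 28% to 37%: this step lies inside that span. Cut in two at their median reaction energy, -10.0 kcal/mol, these steps part so: the more downhill half has its saddle points at a median of 31%, the other half at 36%: in this class the bonds have come less far at the saddle points of the more downhill steps; this step is of the more downhill half. From class to class: of the 154 classes computed alike, the third whose median reaction energies are the most downhill (-108.0 kcal/mol to -35.0 kcal/mol) has its classes' saddle points at a median of 26%, the middle third 39%, the third at the uphill end (-10.0 kcal/mol to +38.3 kcal/mol) 51%; this step's class, at -10.0 kcal/mol, is of the last third; for related steps textbooks know this direction, the more downhill the earlier the saddle point, as the Hammond postulate. Of every 100 steps of this step's class 55 have the bond in C1-C6's place further along at the saddle point, 0 the one in N2-N9's place, and in 45 the two are level or no call can be made; for this step no call can be made. In this step's class the bonds have come within 5 points of the class's median in eight of ten or more of the steps: so much to allow for on a next step of the class; less far the more downhill that next step is.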